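The reactant `C=[CH:4][O:3][CH2:8][O:2]C(C)(C)O` holds a chain of four reacting atoms. C4 is the inner carbon of a vinyl group and is bonded to O3. O3 is bonded to the methylene carbon C8, and C8 is bonded to O2. O2 in turn carries a carbon with two methyl groups and a hydroxyl group. The products are `C=[CH:4][O:2]C(C)(C)O` and `[O:3]=[CH2:8]`. Setting the two sides next to each other shows what has to change: C4-O2 forms, C4-O3 breaks and C8-O2 breaks, and in the product C8 and O3 are joined by the double bond of a carbonyl group. The vinyl carbon is thus handed from one oxygen to the other, and the atoms C4, O3, C8 and O2 make up a ring of four atoms at the transition state.

What would one expect from the structures alone? The forecaster reasoned that a shift of a vinyl carbon between two oxygens in so small a ring should be costly. It reasoned that the carbon would have to bind partly to both oxygens with poor overlap, and that the double bond of the vinyl group would give no help because it stands outside the ring. The forecaster thought that a lone pair on O3 could begin to build the carbonyl group as C8-O2 gives way, and that the gain from the carbonyl group would come late. Both breaking bonds were expected to be stretched but not severed. The forecaster argued that the growing carbonyl group would draw electron density from O3 toward C8 and so weaken C8-O2, which it expected to be the further advanced of the two breaking bonds.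

How long are the three bonds at the saddle point? The calculation gives lengths of 1.65 Å for C4-O2 and 1.86 Å for C4-O3 and 1.56 Å for C8-O2 at the transition state. On the bond from the vinyl carbon to its old oxygen: the forecast of 1.85 Å for C4-O3 was 0.01 Å too short, which counts as a hit. On the bond from the methylene carbon to the receiving oxygen: the forecast of 2.05 Å for C8-O2 was 0.49 Å too long.

How far has each bond come? A word on the measures is needed here: the bond orders are of Wiberg's kind, in the IAO basis and the charges are IAO charges, at B3LYP-D3(BJ)/def2-SVP on the data set's geometries. At the vinyl carbon, C4-O2 has made 58% of its change in bond order at the transition state, and C4-O3 has made 59% of its change in bond order. At the methylene carbon, C8-O2 has made 25% of its change in bond order. On the two breaking bonds: the blind forecast that C8-O2 would be further along than C4-O3 at the transition state does not hold: C4-O3 is further along than C8-O2 at the transition state. The bond that becomes the carbonyl group appears as C8-O3 with a bond order of 1.19 at the transition state. Where does the charge sit in the ring? The calculation finds a charge of -0.54 e on O3 and a charge of -0.28 e on O2. For the position of the saddle point between the two sides, on average the three forming and breaking bonds stand at 47% of their change in bond order, and the transition state is central.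

How high is the barrier? In what comes next, energies are given in electronic energy at B3LYP-D3/TZVP in the gas phase, unless something else is named, and a barrier is counted from the reactant as the data set optimised it on its own. Bond orders and charges are ours, at B3LYP-D3(BJ)/def2-SVP on the geometries of the RGD1 data set; the energies are that set's own, at B3LYP-D3/TZVP; the set assigned the saddle point to this reaction with a trained classifier, and it reports no path followed from it at a DFT level. The calculation gives a 70.4 kcal/mol barrier in electronic energy at B3LYP-D3/TZVP in the gas phase (above the reactant as the data set optimised it on its own). On this height: the blind forecast of 45.0 kcal/mol for the barrier in electronic energy at B3LYP-D3/TZVP in the gas phase (above the reactant as the data set optimised it on its own) was 25.4 kcal/mol too low. For the two sides, the calculation gives a reaction energy in electronic energy at B3LYP-D3/TZVP in the gas phase (between the molecules of the two sides, each as the data set optimised it on its own) that comes to 14.0 kcal/mol. For the way back, from the vinyl ether and the carbonyl compound, it gives a reverse barrier of 56.4 kcal/mol in electronic energy at B3LYP-D3/TZVP in the gas phase (above the separate products, each as the data set optimised it on its own).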